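What could the forecaster see? It saw the reaction as drawn, `[C@H]1(C(C)(C)C)C[C@@H]2c3c4c(ccc3)CCc3c([C@@H]4C[N:7]2CC1)cccc3.[CH2:3](C(=O)NC)[Cl:9]>>CNC(=O)[CH2:3][N@@+:7]12CC[C@@H](C(C)(C)C)C[C@@H]1c1cccc3c1[C@@H](C2)c1ccccc1CC3.[Cl-:9]`, together with the level and the medium. It saw no number of the calculation.

The step is a displacement of halide from an alkyl halide by a tertiary amine. Two bonds change: N7-C3 forms and C3-Cl9 breaks. In the substrate N7 has three carbon neighbours within the fused ring system. In the chloroacetamide C3 is a methylene carbon that bears Cl9 and the amide carbonyl carbon. In the products N7 has four carbon neighbours and a formal positive charge, and Cl9 is a chloride ion.

What should such a step cost? The forecaster reasoned that two neutral molecules would form a strongly charge-separated transition state. It thought that nothing around them would stabilise this separation. It expected the neighbouring amide carbonyl to make C3 a readier target. The forecaster judged that the rigid ring framework around N7 would make its approach to C3 costly. It assumed that joining two molecules into one would add a further cost in free energy.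

And the distances? The forecaster argued that the transition state would have to push the chloride far enough to pay for the charge separation, so C3-Cl9 should be clearly stretched. It expected N7-C3 to be substantially formed, with a slight lengthening from the framework around N7.

Now to the calculation. The neural network potential OrbMol v2 supplied both energies and geometries. Gas-phase free energy (Grimme's treatment of low modes, 298 K, 1 atm) is meant, measured from the separate molecules, where nothing else is named.

How large is the barrier? The calculation gives a 32.7 kcal/mol barrier. The blind forecast of 33.0 kcal/mol for the barrier ended up 0.3 kcal/mol too high. The barrier is that of one starting conformer.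

What has to be known about the saddle point? Its geometry comes next, and the direction of attack can be asked about before any distance. How do N7, C3 and Cl9 line up? The optimised structure has an angle N7-C3-Cl9 of 166° at the saddle.

How far have the two bonds changed? GFN2-xTB yielded charges and Wiberg bond orders. The computation gives N7-C3 with a bond order of 0.36 in the transition structure and C3-Cl9 with a bond order of 0.50.

Distances are the other measure. What of N7-C3, the bond that forms? The computed structures have N7-C3 at 1.51 Å at the path's end and an N7-C3 distance of 2.06 Å at the transition state. The guess of 2.02 Å for N7-C3 ended up 0.04 Å too short.

And C3-Cl9, the bond that breaks? Here the calculation places a C3-Cl9 distance of 1.79 Å at the reactant end of the path beside C3-Cl9 at 2.32 Å at the saddle point. The guess of 2.40 Å for C3-Cl9 was 0.08 Å too long. The potential approximates ωB97M-V/def2-TZVPD.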